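How high is the barrier of this step, when one saddle point seems to come with so many numbers?

Let us begin with the drawing, before any energy: `CC(=O)/[CH:3]=[N+:6](/C)[O-:5].CO/[CH:9]=[CH:2]/C>>CO[C@H:9]1[C@@H:3](C(C)=O)[N:6](C)[O:5][C@@H:2]1C`. In the first molecule C3 carries an acetyl group and is double-bonded to N6. N6 has a positive formal charge and bears a methyl group as well as O5, which has a negative formal charge. In the second molecule C9 carries a methoxy group, C2 carries a methyl group, and a double bond joins the two. Two bonds form, C3-C9 and O5-C2, while C3-N6 and C9-C2 each drop to a single bond. The product is a five-membered ring holding C9, C3, N6, O5 and C2.

As drawn, from left to right, this step is a 1,3-dipolar cycloaddition of a nitrone to an alkene.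

What might one foresee from these structures alone? The forecaster reasoned that both new bonds would form in one transition state. It expected the acetyl group to lower the accepting orbital of the dipole. It expected the methoxy group to raise the donating orbital of the alkene. The forecaster thought that the alkene would donate best from C2, and it thought that joining C3 to C9 would give a poorer orbital match. The forecaster concluded that this poorer match should raise the barrier. For the overall energy, the forecaster reasoned that trading two pi bonds for two sigma bonds should make the step strongly downhill. It also expected a cost from conjugation lost at the acetyl group and from three adjacent ring substituents repelling each other.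

Now we can put an energy on the saddle point. What follows is electronic energy at ωB97M-V/def2-TZVP on geometries from B3LYP-D3(BJ)/def2-SVP in the gas phase, with each barrier counted from the separated molecules, wherever nothing else is named. This step's numbers are for its endo transition state, which lies above the exo one. Endo and exo go by the alkene's methyl group here, and not by its ether group. The starting figure for this step is a 19.2 kcal/mol barrier in electronic energy above the separated molecules at ωB97M-V/def2-TZVP//B3LYP-D3(BJ)/def2-SVP in the gas phase. The blind forecast of 15.0 kcal/mol for the barrier in electronic energy above the separated molecules at ωB97M-V/def2-TZVP//B3LYP-D3(BJ)/def2-SVP in the gas phase lies 4.2 kcal/mol under the calculated value.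

Keep the saddle point fixed, and change only the kind of energy. The first correction is zero-point energy, and with it the step shows a 20.1 kcal/mol barrier in electronic energy with zero-point energy above the separated molecules at ωB97M-V/def2-TZVP//B3LYP-D3(BJ)/def2-SVP in the gas phase. At B3LYP-D3(BJ)/def2-SVP in the gas phase, electronic energy with zero-point energy in place of electronic energy moves the barrier, counted from the separated molecules, by 0.9 kcal/mol: the two values count as about the same. Enthalpy comes next, with a 19.5 kcal/mol barrier in enthalpy above the separated molecules at ωB97M-V/def2-TZVP//B3LYP-D3(BJ)/def2-SVP in the gas phase. At B3LYP-D3(BJ)/def2-SVP in the gas phase, enthalpy in place of electronic energy moves the barrier, counted from the separated molecules, by 0.3 kcal/mol: the two values count as about the same.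

The next quantity is the reversible work, at fixed temperature and pressure, of bringing the starting molecules to the saddle point, and it is the one that enters the rate of a step. Here the calculation arrives at a 33.6 kcal/mol barrier in free energy (harmonic, 1 atm) above the separated molecules at ωB97M-V/def2-TZVP//B3LYP-D3(BJ)/def2-SVP in the gas phase. At B3LYP-D3(BJ)/def2-SVP in the gas phase, free energy (harmonic, 1 atm) in place of electronic energy raises the barrier, counted from the separated molecules, by 14.4 kcal/mol. The treatment of the low modes is the next choice, and it brings a 33.9 kcal/mol barrier in free energy (low modes after Grimme, 1 atm) above the separated molecules at ωB97M-V/def2-TZVP//B3LYP-D3(BJ)/def2-SVP in the gas phase. The standard state is the final choice, and with harmonic modes it yields a 31.7 kcal/mol barrier in free energy (harmonic, 1 M) above the separated molecules at ωB97M-V/def2-TZVP//B3LYP-D3(BJ)/def2-SVP in the gas phase. With the low modes after Grimme, that same choice yields a 32.0 kcal/mol barrier in free energy (low modes after Grimme, 1 M) above the separated molecules at ωB97M-V/def2-TZVP//B3LYP-D3(BJ)/def2-SVP in the gas phase.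

Finally, where does the step lead? The path ends with a reaction energy that comes to -25.1 kcal/mol in electronic energy between the minima at the two ends of the path at ωB97M-V/def2-TZVP//B3LYP-D3(BJ)/def2-SVP in the gas phase. The same two minima show a reaction energy that comes to -16.6 kcal/mol in electronic energy between the minima at the two ends of the path at B3LYP-D3(BJ)/def2-SVP in the gas phase. The last comparison brings a reaction energy that comes to -32.2 kcal/mol in electronic energy between the separate, relaxed molecules of the two sides at ωB97M-V/def2-TZVP//B3LYP-D3(BJ)/def2-SVP in the gas phase. The blind forecast of -29.0 kcal/mol for the reaction energy in electronic energy between the separate, relaxed molecules of the two sides at ωB97M-V/def2-TZVP//B3LYP-D3(BJ)/def2-SVP in the gas phase lies 3.2 kcal/mol over the calculated value.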